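Question: which bonds change in the step `O=C1CC[N+:6](=[CH2:8])[N-:9]1.C[C:2]#[C:4]c1ccoc1>>C[C:2]1=[C:4](c2ccoc2)[CH2:8][N:6]2CCC(=O)[N:9]21`, how far has each come at the transition state, and how high is the barrier?

On the left, C8 is a methylene end double-bonded to N6, which carries the formal positive charge. N9, with the formal negative charge, is bonded to N6 and to a carbonyl carbon, and both nitrogens belong to the same ring. On the alkyne, C2 carries a methyl group and C4 carries a furan ring. Partner A is `[CH2:8]=[N+:6]1CCC(=O)[N-:9]1`, which bears N6, C8 and N9, and partner B is `C[C:2]#[C:4]c1ccoc1`, which bears C2 and C4.

As drawn, from left to right, this step is a 1,3-dipolar cycloaddition of an azomethine imine to an alkyne.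

Two bonds form, C8-C4 and N9-C2, and a new ring closes through C2, C4, C8, N6 and N9. C8-N6 drops to a single bond, and C4-C2 drops to a double bond. By bond order is meant the Wiberg bond order in the IAO basis, by charge the IAO charge, at B3LYP-D3(BJ)/def2-SVP. Which of the two new bonds has come further at the transition state, where does that point lie between the two ends of the path, which partner gives electrons, and what does it cost to bend each partner into shape?

The optimised saddle point has a single imaginary frequency of 350i cm-1. Its forming bonds measure 2.17 Å for C8-C4 and 2.32 Å for N9-C2 at the transition state. The new ring ends with C8-C4 at 1.52 Å at the product end of the path and N9-C2 at 1.39 Å. At the saddle point, the forming bonds carry a C8-C4 bond order of 0.34 at the transition state and an N9-C2 bond order of 0.24. Measured along the path, C8-C4 stands at 34% of its change in bond order, and N9-C2 stands at 22% of its change in bond order. The multiple bonds of the two partners keep a C8-N6 bond order of 1.40 and a C4-C2 bond order of 2.36. On average the two forming bonds stand at 28% of their change in bond order, and the transition state is early. The path runs in one stage.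

Now the flow of electrons. The calculation places a net charge of 0.00 e on partner A at the transition state and a net charge of 0.00 e on partner B at the transition state. In the frontier orbitals, the gap from the HOMO of partner B to the LUMO of partner A at B3LYP-D3(BJ)/def2-SVP, 4.4 eV, is smaller than the gap from the HOMO of partner A to the LUMO of partner B at B3LYP-D3(BJ)/def2-SVP, 5.9 eV.

How high is the barrier? Here the level is ωB97M-V/def2-TZVP//B3LYP-D3(BJ)/def2-SVP in the gas phase, energies are told in electronic energy and a barrier is measured from the complex of the two partners, save where something else is named. The step faces a barrier of 20.2 kcal/mol at ωB97M-V/def2-TZVP//B3LYP-D3(BJ)/def2-SVP in the gas phase, in electronic energy, above the complex of the two partners.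

What does the bending cost each partner? The electronic distortion energy of partner A at B3LYP-D3(BJ)/def2-SVP in the gas phase, 11.8 kcal/mol, is smaller than that of partner B, 13.4 kcal/mol. The energy balance at the saddle point runs as follows: the 11.8 kcal/mol of electronic energy to distort partner A, the 13.4 kcal/mol of electronic energy to distort partner B and the electronic interaction energy of -18.6 kcal/mol between them add up to the barrier of 6.6 kcal/mol in electronic energy above the separated molecules at B3LYP-D3(BJ)/def2-SVP in the gas phase.

Where does the step end? The product lies at the close of the path, with a reaction energy of -49.0 kcal/mol at ωB97M-V/def2-TZVP//B3LYP-D3(BJ)/def2-SVP in the gas phase, in electronic energy, between the minima at the two ends of the path.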